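`[CH2:8]=[S+:7][O-:6].O=C(C1CC1)[CH:4]=[CH2:5]`

Start with what the drawing shows at the reacting atoms: C4 of the alkene carries a ketone carbonyl, that carbonyl carries a cyclopropyl group, and C5 is a plain methylene end, all in `[CH2:8]=[S+:7][O-:6].O=C(C1CC1)[CH:4]=[CH2:5]>>O=C(C1CC1)[C@H:4]1[CH2:8][S:7][O:6][CH2:5]1`. As drawn, from left to right, this step is a 1,3-dipolar cycloaddition of a sulfine (a thiocarbonyl oxide) to an alkene. The left side holds two molecules. One, `[CH2:8]=[S+:7][O-:6]`, has a methylene carbon, C8, double-bonded to S7, and S7 also bears O6; the drawing puts a positive charge on S7 and a negative charge on O6. The other, `[CH2:5]=[CH:4]C(=O)C1CC1`, is cyclopropyl vinyl ketone, with one hydrogen on C4 and two on C5. The right side holds one molecule, `O=C(C1CC1)[C@@H:4]1[CH2:5][O:6][S:7][CH2:8]1`, a saturated five-membered ring with sulfur and oxygen as neighbours and no formal charges. Two bonds are new on this side: C8-C4 joins the methylene carbon of the sulfine to the alkene carbon bearing the ketone, and O6-C5 joins the sulfine oxygen to the methylene end of the alkene. C8-S7 drops to a single bond, and C4-C5 drops to a single bond. C4 is now a stereocentre, drawn as one configuration, with the ketone as its substituent on the ring. Reaction energies are differences between the separate, relaxed molecules of the two sides; both levels are run on one set of geometries, from B3LYP-D3(BJ)/def2-SVP; electronic energies in the gas phase are used throughout. At B3LYP-D3(BJ)/def2-SVP this step's reaction energy is -44.0 kcal/mol; at B3LYP-D3(BJ)/def2-TZVP it is -27.2 kcal/mol, a shift of +16.8 kcal/mol. Within the class, over 512 counted steps, the shift has its median at +18.3 kcal/mol; +17.3 kcal/mol to +19.8 kcal/mol holds eight of ten; this step, one of those counted, lies under that span. On a further step of the class, the estimate of the reaction energy at B3LYP-D3(BJ)/def2-TZVP is the value at B3LYP-D3(BJ)/def2-SVP plus 18.3 kcal/mol, with a margin of 1.5 kcal/mol, that span's farthest reach from its median; such a margin covers the move from one level to the other and says nothing of the error left at the second. On this step: -44.0 kcal/mol plus 18.3 kcal/mol gives -25.7 kcal/mol; the calculation at B3LYP-D3(BJ)/def2-TZVP has -27.2 kcal/mol, 1.5 kcal/mol away, inside the margin; since the margin is the span's longer side, a step beyond the end nearer the median can still lie inside it.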